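Let us read, as drawn, what sits on and next to the reacting atoms: `C[C@@H:7]1[CH:5]=[C:4](Br)[CH2:2][C:1]1=[O:9]>>C/[CH:7]=[CH:5]\[C:4](Br)=[CH2:2].[C-:1]#[O+:9]`. C1 carries the carbonyl oxygen O9 and is bonded to C2 and C7. C2 is a methylene group, and its other neighbour is C4, which bears the bromine. C7 bears the methyl group and a hydrogen, and its other neighbour is C5. C4 and C5 share the double bond of the reactant. The ring of the reactant has five atoms.

Now we go through what has to change. C7-C1 breaks and C2-C1 breaks. C7-C5 rises to a double bond, C4-C2 rises to a double bond, C1-O9 rises to a triple bond, and C5-C4 drops to a single bond. C1 leaves with O9 as `[C-]#[O+]`, and the other four ring atoms stay in the chain of `C=C(Br)/C=C\C`. As drawn, from left to right, this step is a cheletropic loss of carbon monoxide from a cyclic ketone to a diene.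

The barrier of one saddle point can be quoted as several numbers, all of them correct, and we want to keep them apart. How high does this saddle point stand? From which starting point do we count? What happens to the number when we keep the geometries and change the level? And where does the step end?

Before we write any height on the board, unless something else is named, an energy here is an electronic energy at ωB97M-V/def2-TZVP on geometries from B3LYP-D3(BJ)/def2-SVP in the gas phase, and a barrier is counted from the reactant at its lowest located minimum. For our saddle point the calculation gives a barrier of 59.2 kcal/mol in electronic energy above the reactant at its lowest located minimum at ωB97M-V/def2-TZVP//B3LYP-D3(BJ)/def2-SVP in the gas phase.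

The path also ends in a minimum on the reactant side, and that minimum is a starting point of its own. Our second number for the saddle point is a barrier of 59.2 kcal/mol in electronic energy above the minimum at the reactant end of the path at ωB97M-V/def2-TZVP//B3LYP-D3(BJ)/def2-SVP in the gas phase.

Now we keep the geometries and change only the level. Side by side, the barrier in electronic energy above the reactant at its lowest located minimum in the gas phase, always with the saddle point and the minima on both sides as optimised at B3LYP-D3(BJ)/def2-SVP, comes to 56.1 kcal/mol at B3LYP-D3(BJ)/def2-SVP, 58.4 kcal/mol at M06-2X/6-31G(d), 60.0 kcal/mol at PBE0-D3(BJ)/def2-TZVP, 61.3 kcal/mol at ωB97X-D/def2-TZVP and 59.2 kcal/mol at ωB97M-V/def2-TZVP. We take the shifts one at a time, each against the level of the geometries. To begin, set against B3LYP-D3(BJ)/def2-SVP, M06-2X/6-31G(d)//B3LYP-D3(BJ)/def2-SVP raises the barrier, counted from the reactant at its lowest located minimum, by 2.4 kcal/mol, both in electronic energy in the gas phase. Next, set against B3LYP-D3(BJ)/def2-SVP, PBE0-D3(BJ)/def2-TZVP//B3LYP-D3(BJ)/def2-SVP raises the barrier, counted from the reactant at its lowest located minimum, by 3.9 kcal/mol, both in electronic energy in the gas phase. And then, set against B3LYP-D3(BJ)/def2-SVP, ωB97X-D/def2-TZVP//B3LYP-D3(BJ)/def2-SVP raises the barrier, counted from the reactant at its lowest located minimum, by 5.2 kcal/mol, both in electronic energy in the gas phase.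

Where does the step lead? It leads to `C=C(Br)/C=C\C` and `[C-]#[O+]`. The calculation puts the step at a reaction energy in electronic energy between the minima at the two ends of the path at B3LYP-D3(BJ)/def2-SVP in the gas phase that comes to 27.6 kcal/mol. Beside it on the board stands a reaction energy in electronic energy between the minima at the two ends of the path at ωB97M-V/def2-TZVP//B3LYP-D3(BJ)/def2-SVP in the gas phase that comes to 23.8 kcal/mol.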